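Look at the groups around the reacting atoms in this reaction: `O=[C:4]1[C@@H:7]2[CH:8]=[C:3](C(F)(F)F)[C@H:10]([O:1]1)[CH:5]=[C:6]2c1cccs1>>O=[C:4]=[O:1].FC(F)(F)[c:3]1[cH:8][cH:7][c:6](-c2cccs2)[cH:5][cH:10]1`. C4 is a carbonyl carbon bonded to C7 and to O1, and O1 is bonded to C10, so C4 and O1 form a bridge between C7 and C10. Next to C10 stands C3, which carries the trifluoromethyl group. Next to C7 stands C6, which carries a thienyl group. C8 is double-bonded to C3, and C5 is double-bonded to C6. What has to break? Two bonds, C7-C4 and C10-O1. On the right you find C4 and O1 in carbon dioxide, and C3, C8, C7, C6, C5 and C10 in a benzene ring, with the two groups on opposite corners.

The step drawn here, read from left to right, is a retro-Diels-Alder loss of carbon dioxide from the bicyclic adduct of a 2-pyrone and an alkyne.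

What should you look for from here? The forecaster reasoned that forming the benzene ring should release much energy, so the transition state should lie early. It reasoned that C10-O1 should change before C7-C4, since positive character at C10 would be relieved by the diene system and O1 would carry the negative end of the forming carbon dioxide. The forecaster thought the trifluoromethyl group on C3 should make the carbon-oxygen cleavage the more advanced motion, but was probably mistaken to credit this group, which withdraws electrons and would destabilise positive character at C10. It expected the thienyl group on C6 to help only after the oxygen side had begun to open. The forecaster judged that the two events should stay within one stage through one transition state, with no discrete intermediate. The forecaster also judged that the step would go with heat and would not go spontaneously at room temperature.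

For the energies that come, the level is B3LYP-D3(BJ)/def2-SVP in the gas phase and the energies are given in electronic energy, unless something else is named; a barrier is counted from the minimum at the reactant end of the path. By bond order is meant the Wiberg bond order in the IAO basis, by charge the IAO charge.

Keep your eye on C7-C4 and C10-O1: 27% into the stretch of the path in which the bonds change, the electronic energy at B3LYP-D3(BJ)/def2-SVP in the gas phase stands at 13.3 kcal/mol above the minimum at the reactant end of the path; C7-C4 is 1.68 Å long (bond order 0.74), C10-O1 is 1.85 Å long (0.55).

Where does the transition state lie? The transition state lies at 35% of the stretch of the path in which the bonds change. The blind forecast that the transition state would be early holds: the two breaking bonds have made 38% of their change in bond order at the transition state, on average: by that measure (under 40% early, over 60% late) it is early; where it lies on the way, in per cent of the stretch, is another measure.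

How high is the climb to it? The calculation arrives at a barrier in electronic energy above the minimum at the reactant end of the path at ωB97M-V/def2-TZVP//B3LYP-D3(BJ)/def2-SVP in the gas phase that comes to 19.2 kcal/mol. The path's own profile has a barrier in electronic energy above the minimum at the reactant end of the path at B3LYP-D3(BJ)/def2-SVP in the gas phase that comes to 14.1 kcal/mol. The blind forecast of 27.0 kcal/mol for the barrier in electronic energy above the minimum at the reactant end of the path at B3LYP-D3(BJ)/def2-SVP in the gas phase was 12.9 kcal/mol too high.

Do the two bonds change together or one after the other? The blind forecast that C10-O1 would change before C7-C4 along the path holds: along the path C10-O1 changes before C7-C4. Put in figures for each bond, C10-O1 reaches half of its change at 35% of the stretch of the path in which the bonds change, and C7-C4 reaches half of its change at 52% of that stretch.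

How many stages do you count on this path? The blind forecast that the path would run in one stage holds: the path has a single stage.

Now look again at C7-C4 and C10-O1: 95% into the stretch of the path in which the bonds change, the electronic energy at B3LYP-D3(BJ)/def2-SVP in the gas phase stands at 22.7 kcal/mol below the minimum at the reactant end of the path; C7-C4 is 2.34 Å long (bond order 0.09), C10-O1 is 2.37 Å long (0.02).

The point at 95% of that stretch is not the path's end: its energy stands 29.4 kcal/mol above the minimum at the product end of the path. The step comes with a reaction energy in electronic energy between the minima at the two ends of the path at B3LYP-D3(BJ)/def2-SVP in the gas phase that comes to -52.1 kcal/mol.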